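What sits on the reacting atoms? In the reactant `C=[CH:5][CH2:9][C:3](=[O:8])[N:1](C)C` the carbonyl carbon C3 carries the oxygen O8, the dimethylamino nitrogen N1 and the methylene carbon C9. C9 is in turn bonded to C5, the inner carbon of a terminal vinyl group.

Which bonds have to change? The products are `[O:8]=[C:3]=[CH2:9]` and `C=[CH:5][N:1](C)C`. N1-C3 breaks and C9-C5 breaks, while N1-C5 forms. C9-C3 rises to a double bond. The reacting atoms N1, C3, C9 and C5 form a ring of four atoms at the transition state.

How high would one place the barrier from the structures alone? The forecaster reasoned that a four-centre arrangement of this kind would give poor orbital overlap. It reasoned that a strong carbon-carbon bond and the amide bond would both have to be given up. The forecaster judged that the products should lie well above the reactant, and it expected a very high barrier.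

Which breaking bond should have changed further at the saddle point? The forecaster thought that the amide bond would be the more polarisable of the two. It reasoned that nitrogen could depart with its lone pair, and that O8 would steady the acylium-like character left on C3. The forecaster argued that the lone pair on N1 would have to be twisted toward C5, which should weaken N1-C3. It expected N1-C3 to be strongly stretched and C9-C5 only moderately elongated, so N1-C3 should be the further along.

The saddle point and the energies are the RGD1 data set's: electronic energies at B3LYP-D3/TZVP in the gas phase, each side as the set optimised it, each molecule on its own. The set assigned the saddle point to this reaction with a trained classifier and reports no path followed from it at a DFT level. Bond orders (Wiberg, IAO basis) and IAO charges are ours, at B3LYP-D3(BJ)/def2-SVP on the set's geometries.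

How long are the three bonds? The optimised saddle point has N1-C5 at 1.69 Å and C9-C5 at 1.97 Å and N1-C3 at 1.57 Å at the transition state. For the carbon-carbon bond, the forecast of 1.85 Å for C9-C5 was 0.12 Å too short, which counts as a hit. The forecast of 2.20 Å for N1-C3 was 0.63 Å too long.

How far has each bond come? In shares of bond order, N1-C3 stands at 37% of its change in bond order, and C9-C5 stands at 50% of its change in bond order. The new bond is next: N1-C5 stands at 58% of its change in bond order. Now the two breaking bonds side by side. The blind forecast that N1-C3 would be further along than C9-C5 at the transition state has the numbers leaning against it: they put C9-C5 ahead, though not by enough on every measure for a firm call.

Where does the saddle point stand between the two sides? On the whole, the three forming and breaking bonds have made 48% of their change in bond order on average at the transition state, and the saddle point is central.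

How high is the climb? The calculation finds a barrier above the reactant that comes to 85.4 kcal/mol. As to that height, the blind forecast of 95.0 kcal/mol for the barrier was 9.6 kcal/mol too high.

How do the two sides compare? The step comes with a 35.0 kcal/mol reaction energy. The way back has a reverse barrier of 50.5 kcal/mol above the separate products.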